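Only the structures of the step and the bonds that change lay before the forecaster, with no number of the calculation in view. The step as drawn is `CO[C:9]([O:7][C@H:2](c1ccc([N+](=O)[O-])cc1)[CH:6]=[CH2:8])=[CH2:1]>>CO[C:9](=[O:7])[CH2:1][CH2:8]/[CH:6]=[CH:2]\c1ccc([N+](=O)[O-])cc1`. The step drawn here, read from left to right, is a Claisen-type [3,3]-sigmatropic rearrangement of an allyl vinyl or allyl aryl ether, sulfide or amine. In the reactant C9 carries a methoxy group and O7, and a double bond joins it to the methylene end C1. O7 links C9 to C2, and C2 bears a para-nitrophenyl group and the vinyl group made up of C6 and C8. Across the arrow C1-C8 forms and O7-C2 breaks. C9-O7 rises to a double bond and C2-C6 rises to a double bond. C1-C9 drops to a single bond and C6-C8 drops to a single bond. The product is a methyl ester with a cis double bond between C6 and C2, and the aryl group stays on C2. The reacting atoms C1, C9, O7, C2, C6 and C8 form a ring of six atoms at the transition state.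

The forecaster reasoned that a carbon-oxygen single bond and a ketene acetal double bond would be traded for an ester carbonyl and a conjugated double bond. The forecaster expected a strongly exothermic step from this exchange. The methoxy group on C9 was thought to donate electron density into the region of the breaking carbon-oxygen bond. The forecaster reasoned that the aryl group on C2 would help the stretch by stabilising positive or radical character at the benzylic position. It reasoned that the nitro group would temper this help by withdrawing electron density from the ring. The forecaster concluded that O7-C2 would be stretched at the transition state and that C1-C8 would still be long. The forecaster expected the aryl group to add somewhat to the barrier on the way to a cis double bond. The ketene acetal oxygen should lower that barrier. Set against each other, these two effects should give one estimate for the climb. The forecaster concluded that the transition state would be central in bond progress.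

For the energies that come next, unless the sentence names something else, read every energy as electronic energy at ωB97M-V/def2-TZVP on geometries from B3LYP-D3(BJ)/def2-SVP in the gas phase and every barrier as measured from the reactant at its lowest located minimum. How high is the climb to the saddle point? On the geometries optimised at B3LYP-D3(BJ)/def2-SVP, the saddle point's and those of the minima on both sides, the barrier in electronic energy above the reactant at its lowest located minimum in the gas phase comes to 19.3 kcal/mol at B3LYP-D3(BJ)/def2-SVP, 21.4 kcal/mol at B3LYP/6-31G(d), 18.8 kcal/mol at B3LYP-D3(BJ)/def2-TZVP, 22.4 kcal/mol at PBE0-D3(BJ)/def2-SVP and 26.3 kcal/mol at ωB97M-V/def2-TZVP. The blind forecast of 23.5 kcal/mol for the barrier in electronic energy above the reactant at its lowest located minimum at ωB97M-V/def2-TZVP//B3LYP-D3(BJ)/def2-SVP in the gas phase turned out 2.8 kcal/mol too low. Between the two ends of the step the calculation places a reaction energy of -37.4 kcal/mol between the reactant and the product, each at its lowest located minimum, in electronic energy at ωB97M-V/def2-TZVP//B3LYP-D3(BJ)/def2-SVP in the gas phase.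

The optimised saddle point has its six ring atoms lying roughly as in the chair form of cyclohexane. The new carbon-carbon bond ends up with a C1-C8 distance of 1.54 Å at the product end of the path, and the saddle point has a C1-C8 distance of 2.61 Å at the transition state. The forecast of 2.25 Å for C1-C8 turned out 0.36 Å too short. The breaking bond starts from an O7-C2 distance of 1.45 Å at the reactant end of the path and has reached an O7-C2 distance of 1.85 Å at the transition state. The forecast of 2.05 Å for O7-C2 turned out 0.20 Å too long.

Lengths give way now to electronic measures, and by bond order is meant the Wiberg bond order in the IAO basis, by charge the IAO charge, at B3LYP-D3(BJ)/def2-SVP. The ring oxygen appears as O7 with a charge of -0.36 e at the reactant end of the path and O7 with a charge of -0.44 e at the transition state. The methylene end appears as C1 with a charge of -0.38 e at the reactant end of the path and C1 with a charge of -0.36 e at the transition state, and the vinyl end as C8 with a charge of -0.27 e at the reactant end of the path and C8 with a charge of -0.23 e at the transition state. The saddle point itself carries a bond order of 0.18 for C1-C8 and a bond order of 0.48 for O7-C2. The ring also holds a bond order of 1.28 for C9-O7 and a bond order of 1.23 for C2-C6. Beside them stand a bond order of 1.53 for C1-C9 and a bond order of 1.70 for C6-C8.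

How far has each bond come? Along the path the bonds change in one stage. C1-C8 stands at 19% of its change in bond order at the transition state, and O7-C2 stands at 46% of its change in bond order. At the transition state, O7-C2 is further along than C1-C8. On average the two forming and breaking bonds stand at 32% of their change in bond order at the transition state. The blind forecast that the transition state would be central does not hold: the saddle point is early.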